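`CC(C)C[C:1](=[O:10])[CH:8]=[C:2]=[O:5].C[C:9]#[CH:4]`

The bonds to be made run from O10 to C9 and from C2 to C4 in `CC(C)C[C:1](=[O:10])[CH:8]=[C:2]=[O:5].C[C:9]#[CH:4]>>CC(C)C[c:1]1[o:10][c:9](C)[cH:4][c:2](=[O:5])[cH:8]1`.

The step drawn here, read from left to right, is a [4+2] cycloaddition of an alpha-oxoketene with an alkyne to a 4H-pyran-4-one.

The left side has two molecules. One is `CC(C)C[C:1](=[O:10])[CH:8]=[C:2]=[O:5]`: C1 carries an isobutyl group and a doubly bonded oxygen, O10, and is joined by a single bond to C8, which bears one hydrogen. C8 is doubly bonded to C2, the ketene carbon, and C2 is doubly bonded to O5. The other is propyne, `[CH:4]#[C:9]C`, whose triple bond joins C9, bearing a methyl group, to C4, bearing a hydrogen. The right side is one molecule, `C[c:9]1[cH:4][c:2](=[O:5])[cH:8][c:1](CC(C)C)[o:10]1`, with a six-membered ring that holds one oxygen. No pair of atoms bonded on the left comes apart on the right. As drawn, O10-C1 drops to a single bond, and C8-C2 drops to a single bond. C1-C8 rises to a double bond, and C9-C4 becomes a double bond. In the ring, O10 lies between C1 and C9, and C2 lies between C8 and C4. C1 has the isobutyl group, C9 has the methyl group, and C2 carries O5 outside the ring.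

Reaction energies are differences between the separate, relaxed molecules of the two sides; the geometries come from B3LYP-D3(BJ)/def2-SVP and stay the same at both levels; the comparison is of electronic energies in the gas phase. From B3LYP-D3(BJ)/def2-SVP to B3LYP-D3(BJ)/def2-TZVP this step's reaction energy goes from -64.1 kcal/mol to -57.1 kcal/mol; the shift is +7.0 kcal/mol. Among the 277 steps counted for this class, the shift has its median at +7.7 kcal/mol; +7.0 kcal/mol to +8.8 kcal/mol holds eight of ten; this step is among those counted and lies at the lower end of that span. With a further step of this class in hand, its reaction energy at B3LYP-D3(BJ)/def2-SVP plus 7.7 kcal/mol stands for the one at B3LYP-D3(BJ)/def2-TZVP, allowing 1.1 kcal/mol, that span's farthest reach from its median; it is the shift's spread that the margin measures: how near either level comes to the true value is another matter. On this step: -64.1 kcal/mol plus 7.7 kcal/mol gives -56.4 kcal/mol; the value computed at B3LYP-D3(BJ)/def2-TZVP is -57.1 kcal/mol; the two values lie 0.7 kcal/mol apart, inside the margin.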